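Start with the drawing. In `[CH2:6]=[N+:1]([O-:3])C(C)(C)C` the tert-butyl group sits on N1, which carries the formal plus charge. C6 is a bare methylene end, double-bonded to N1, and O3, the other neighbour of N1, carries the formal minus charge. In `C[C:5]#[C:9]C=O` the C9-C5 triple bond has a methyl group on C5 and an aldehyde group on C9. The whole step as drawn: `CC(C)(C)[N+:1](=[CH2:6])[O-:3].C[C:5]#[C:9]C=O>>CC(C)(C)[N:1]1[CH2:6][C:9](C=O)=[C:5](C)[O:3]1`. The step drawn here, read from left to right, is a 1,3-dipolar cycloaddition of a nitrone to an alkyne. C6-C9 forms and O3-C5 forms, so two bonds form and no drawn bond breaks. C6-N1 drops to a single bond. C9-C5 is a double bond in the product, with the aldehyde group still on C9 and the methyl group still on C5. N1, C6, C9, C5 and O3 make up the five-membered ring of `CC1=C(C=O)CN(C(C)(C)C)O1`.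

The forecaster reasoned that the aldehyde group would pull electron density out of the triple bond and, mistakenly, that this would make C9 the electrophilic end, which is in fact the far carbon, C5. It also mistook C6 for the nucleophilic end, which in a nitrone is the oxygen, and so expected C6 to bond to C9. The forecaster thought the aldehyde group would lower the acceptor level of the alkyne and bring the barrier down. For the whole step, the forecaster reasoned that trading a triple bond and a nitrogen-carbon double bond for two new sigma bonds plus a ring double bond would release energy. The forecaster thought the five-membered ring would give some of that back, and that the nitrone would lose stabilization.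

Unless something else is named, barriers are counted from the separated molecules and given in electronic energy, in the gas phase, at ωB97M-V/def2-TZVP//B3LYP-D3(BJ)/def2-SVP. The calculation finds a barrier of 6.8 kcal/mol above the separated molecules, in electronic energy at ωB97M-V/def2-TZVP//B3LYP-D3(BJ)/def2-SVP in the gas phase. The blind forecast of 13.0 kcal/mol for the barrier in electronic energy above the separated molecules at ωB97M-V/def2-TZVP//B3LYP-D3(BJ)/def2-SVP in the gas phase came out 6.2 kcal/mol too high.

Now up the ladder of energies for this same saddle point. Next stands a barrier of 8.4 kcal/mol above the separated molecules, in electronic energy with zero-point energy at ωB97M-V/def2-TZVP//B3LYP-D3(BJ)/def2-SVP in the gas phase. The enthalpy of activation is the enthalpy difference between the saddle point and the separated molecules: electronic energy plus zero-point energy, thermal energy of motion and a pressure-volume term. Here that comes to a barrier of 7.7 kcal/mol above the separated molecules, in enthalpy at ωB97M-V/def2-TZVP//B3LYP-D3(BJ)/def2-SVP in the gas phase. Free energy brings a barrier of 21.9 kcal/mol above the separated molecules, in free energy (harmonic, 1 atm) at ωB97M-V/def2-TZVP//B3LYP-D3(BJ)/def2-SVP in the gas phase. Treating the low modes differently brings a barrier of 22.0 kcal/mol above the separated molecules, in free energy (low modes after Grimme, 1 atm) at ωB97M-V/def2-TZVP//B3LYP-D3(BJ)/def2-SVP in the gas phase. The switch of standard state brings a barrier of 20.0 kcal/mol above the separated molecules, in free energy (harmonic, 1 M) at ωB97M-V/def2-TZVP//B3LYP-D3(BJ)/def2-SVP in the gas phase. Both changes at once bring a barrier of 20.1 kcal/mol above the separated molecules, in free energy (low modes after Grimme, 1 M) at ωB97M-V/def2-TZVP//B3LYP-D3(BJ)/def2-SVP in the gas phase.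

Back to bare electronic energy, on the same geometries. The barrier in electronic energy above the separated molecules in the gas phase, always with the saddle point and the minima on both sides as optimised at B3LYP-D3(BJ)/def2-SVP, comes to 2.1 kcal/mol at B3LYP-D3(BJ)/def2-SVP, 7.8 kcal/mol at M06-2X/def2-TZVP, 4.6 kcal/mol at PBE0-D3(BJ)/def2-TZVP, 7.7 kcal/mol at ωB97X-D/6-311+G(d,p) and 6.8 kcal/mol at ωB97M-V/def2-TZVP. Set against the geometry's own level, going from B3LYP-D3(BJ)/def2-SVP to M06-2X/def2-TZVP//B3LYP-D3(BJ)/def2-SVP, in electronic energy in the gas phase, raises the barrier, counted from the separated molecules, by 5.7 kcal/mol. Likewise, going from B3LYP-D3(BJ)/def2-SVP to PBE0-D3(BJ)/def2-TZVP//B3LYP-D3(BJ)/def2-SVP, in electronic energy in the gas phase, raises the barrier, counted from the separated molecules, by 2.5 kcal/mol. And going from B3LYP-D3(BJ)/def2-SVP to ωB97X-D/6-311+G(d,p)//B3LYP-D3(BJ)/def2-SVP, in electronic energy in the gas phase, raises the barrier, counted from the separated molecules, by 5.6 kcal/mol.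

Now where the step leads. The path ends with a -51.0 kcal/mol reaction energy between the minima at the two ends of the path, in electronic energy at ωB97M-V/def2-TZVP//B3LYP-D3(BJ)/def2-SVP in the gas phase. The geometry's own level has a -46.8 kcal/mol reaction energy between the minima at the two ends of the path, in electronic energy at B3LYP-D3(BJ)/def2-SVP in the gas phase. The two sides show a -59.3 kcal/mol reaction energy between the separate, relaxed molecules of the two sides, in electronic energy at ωB97M-V/def2-TZVP//B3LYP-D3(BJ)/def2-SVP in the gas phase. The blind forecast of -40.0 kcal/mol for the reaction energy in electronic energy between the separate, relaxed molecules of the two sides at ωB97M-V/def2-TZVP//B3LYP-D3(BJ)/def2-SVP in the gas phase came out 19.3 kcal/mol too high.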